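`FC(F)(F)[C:4]#[N+:3][S-:6].C[C:9](c1cccnc1)=[CH2:8]`

Bonds to make: two, one from C4 and one from S6, each going to an end of the C9-C8 double bond. Bonds to break outright: none. C4-N3 is drawn triple in the starting partner and double in the product, and C9-C8 drops to a single bond.

The partners are `FC(F)(F)[C:4]#[N+:3][S-:6]`, with the trifluoromethyl group on C4, a formal plus on N3 and a formal minus on S6, and `C[C:9](c1cccnc1)=[CH2:8]`, where C8 is a plain methylene end and C9 is the substituted carbon, holding the methyl group and the pyridine ring.

Now the fork. C9 can meet C4 or it can meet S6, and C8 takes whichever one remains. In the substituted carbon at carbon path, C4-C9 forms and S6-C8 forms: `FC(F)(F)[C:4]#[N+:3][S-:6].C[C:9](c1cccnc1)=[CH2:8]>>C[C@:9]1(c2cccnc2)[C:4](C(F)(F)F)=[N:3][S:6][CH2:8]1`. In the substituted carbon at sulfur path, C4-C8 forms and S6-C9 forms: `FC(F)(F)[C:4]#[N+:3][S-:6].C[C:9](c1cccnc1)=[CH2:8]>>C[C@@:9]1(c2cccnc2)[S:6][N:3]=[C:4](C(F)(F)F)[CH2:8]1`. Each product is a five-membered ring, `C[C@@:9]1(c2cccnc2)[CH2:8][S:6][N:3]=[C:4]1C(F)(F)F` on one side and `C[C@:9]1(c2cccnc2)[CH2:8][C:4](C(F)(F)F)=[N:3][S:6]1` on the other. Walking round either ring from C4 through N3 to S6, what differs is which of the two old double-bond carbons comes next. In the carbon path's product, S6 is bonded to the methylene C8 and C4 is bonded to C9. In the sulfur path's product, S6 is bonded to C9, and C8 stands between C9 and C4.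

A definition for later: by bond order is meant the Wiberg bond order in the IAO basis, at B3LYP-D3(BJ)/def2-SVP.

Questions to work through. How far along are the new bonds at each transition state? Within one path, do the two new bonds keep pace with each other? How high is each barrier, and what separates the two paths? How do the two products compare in energy?

Substituted carbon at carbon, then. There are two distances to watch, those of the forming bonds. The transition state has 2.32 Å for C4-C9 and 2.68 Å for S6-C8 at the transition state of the substituted carbon at carbon path. How far have they come by then? The two forming bonds have made 27% of their change in bond order on average. And how do the two bonds stand against each other? At the transition state of the substituted carbon at carbon path, S6-C8 and C4-C9 are about equally far along.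

Now the substituted carbon at sulfur path, with the two ends of the double bond swapped between C4 and S6. Its transition state has 2.20 Å for C4-C8 and 3.24 Å for S6-C9 at the transition state of the substituted carbon at sulfur path. How far have these two come? The two forming bonds have made 22% of their change in bond order on average.

On to the heights. Energies are given in electronic energy at ωB97M-V/def2-TZVP//B3LYP-D3(BJ)/def2-SVP in the gas phase, unless something else is named, and a barrier is counted from the separated molecules. The two paths share their starting molecules, and their barriers can go side by side: going from the substituted carbon at sulfur path to the substituted carbon at carbon path raises the barrier in electronic energy above the separated molecules at ωB97M-V/def2-TZVP//B3LYP-D3(BJ)/def2-SVP in the gas phase by 1.4 kcal/mol, from 4.4 kcal/mol to 5.8 kcal/mol. The substituted carbon at sulfur path is favoured over the substituted carbon at carbon path, of the paths computed.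

In what do the two transition states differ? One quantity to set side by side is the balance between the two new bonds: the synchronicity at the transition state of the substituted carbon at sulfur path, 0.72, is smaller than that at the transition state of the substituted carbon at carbon path, 0.97. As for the position along the path, the transition state is early in both paths.

And the products? The reaction energy in electronic energy between the separate, relaxed molecules of the two sides at ωB97M-V/def2-TZVP//B3LYP-D3(BJ)/def2-SVP in the gas phase on the substituted carbon at sulfur path, -59.5 kcal/mol, and that on the substituted carbon at carbon path, -59.2 kcal/mol, are about the same.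

One more pair of barriers to keep beside the gap: the barrier in electronic energy above the separated molecules at B3LYP-D3(BJ)/def2-SVP in the gas phase on the substituted carbon at carbon path, 0.9 kcal/mol, is higher than that on the substituted carbon at sulfur path, -2.2 kcal/mol.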